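`C[C@H](c1cccc(C(F)(F)F)c1)[CH:4]=[O+:7][BH3-:8]`

A: Start at the reacting atoms. C4 carries one hydrogen and is joined to a stereocentre bearing a methyl group and an aryl ring with a trifluoromethyl group in the meta position. C4 is double-bonded to O7, which has a positive formal charge. Next to O7 sits B8, with a negative formal charge and three hydrogens, H8 among them.

B: And what does the drawing do with them?

A: Here is the step as drawn: `C[C@H](c1cccc(C(F)(F)F)c1)[CH:4]=[O+:7][BH3-:8]>>C[C@H](c1cccc(C(F)(F)F)c1)[CH2:4][O:7][BH2:8]`. The B8-H8 bond breaks and the H8-C4 bond forms. C4-O7 drops to a single bond. The product has a neutral oxygen between C4 and B8, and boron keeps two hydrogens.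

B: As drawn, from left to right, this step is a hydride shift from boron to carbon in the Lewis adduct of a borane and a carbonyl compound.

A: The saddle point and the minima on both sides were optimised at B3LYP-D3(BJ)/def2-SVP. Every other level is a single point on those geometries.

B: Then two questions stay open. How high is the barrier to moving H8? And how far does that number differ from one level to another?

A: Barriers are counted from the reactant at its lowest located minimum; unless something else is named they are given in electronic energy, in the gas phase, at B3LYP-D3(BJ)/def2-SVP.

B: Give me the shifts, one level at a time.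

A: Begin with the same geometries and a new basis set: going from B3LYP-D3(BJ)/def2-SVP to B3LYP-D3(BJ)/def2-TZVP//B3LYP-D3(BJ)/def2-SVP, in electronic energy in the gas phase, moves the barrier, counted from the reactant at its lowest located minimum, by 0.9 kcal/mol, which counts as about the same.

B: Next?

A: Taking a new functional and a new basis set, going from B3LYP-D3(BJ)/def2-SVP to M06-2X/6-31G(d)//B3LYP-D3(BJ)/def2-SVP, in electronic energy in the gas phase, moves the barrier, counted from the reactant at its lowest located minimum, by 0.9 kcal/mol, which counts as about the same.

B: And the third single point?

A: On the same structures, going from B3LYP-D3(BJ)/def2-SVP to PBE0-D3(BJ)/def2-TZVP//B3LYP-D3(BJ)/def2-SVP, in electronic energy in the gas phase, lowers the barrier, counted from the reactant at its lowest located minimum, by 2.0 kcal/mol.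

B: Two levels remain.

A: For one of the pair, going from B3LYP-D3(BJ)/def2-SVP to ωB97X-D/def2-SVP//B3LYP-D3(BJ)/def2-SVP, in electronic energy in the gas phase, moves the barrier, counted from the reactant at its lowest located minimum, by 0.5 kcal/mol, which counts as about the same. For its partner, going from B3LYP-D3(BJ)/def2-SVP to ωB97X-D/def2-TZVP//B3LYP-D3(BJ)/def2-SVP, in electronic energy in the gas phase, lowers the barrier, counted from the reactant at its lowest located minimum, by 1.4 kcal/mol.

B: Now the barriers themselves, in that order.

A: Level by level, the barrier in electronic energy above the reactant at its lowest located minimum in the gas phase, always with the saddle point and the minima on both sides as optimised at B3LYP-D3(BJ)/def2-SVP, comes to 15.1 kcal/mol at B3LYP-D3(BJ)/def2-SVP, 14.2 kcal/mol at B3LYP-D3(BJ)/def2-TZVP, 14.2 kcal/mol at M06-2X/6-31G(d), 13.2 kcal/mol at PBE0-D3(BJ)/def2-TZVP, 14.6 kcal/mol at ωB97X-D/def2-SVP and 13.7 kcal/mol at ωB97X-D/def2-TZVP.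

B: What about the energy of the whole step, from one side of the arrow to the other?

A: Taking the levels in the same order again, the step comes to a reaction energy of -38.9 kcal/mol in electronic energy between the separate, relaxed molecules of the two sides at B3LYP-D3(BJ)/def2-SVP in the gas phase, and then a reaction energy of -37.5 kcal/mol in electronic energy between the separate, relaxed molecules of the two sides at B3LYP-D3(BJ)/def2-TZVP//B3LYP-D3(BJ)/def2-SVP in the gas phase. The next pair brings a reaction energy of -41.9 kcal/mol in electronic energy between the separate, relaxed molecules of the two sides at M06-2X/6-31G(d)//B3LYP-D3(BJ)/def2-SVP in the gas phase and a reaction energy of -38.2 kcal/mol in electronic energy between the separate, relaxed molecules of the two sides at PBE0-D3(BJ)/def2-TZVP//B3LYP-D3(BJ)/def2-SVP in the gas phase. The final pair brings a reaction energy of -41.0 kcal/mol in electronic energy between the separate, relaxed molecules of the two sides at ωB97X-D/def2-SVP//B3LYP-D3(BJ)/def2-SVP in the gas phase and a reaction energy of -39.6 kcal/mol in electronic energy between the separate, relaxed molecules of the two sides at ωB97X-D/def2-TZVP//B3LYP-D3(BJ)/def2-SVP in the gas phase.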